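Exam question: follow the step `CC(C)C[CH2:6][CH2:5][O:3][CH:2]=[O:1]>>CC(C)C[CH:6]=[CH2:5].[O:3]=[CH:2][OH:1]` along its path, and state the position of its transition state and the height of its barrier.

The ring in which the bonds change has six atoms: H6, C6, C5, O3, C2 and O1. The reactant `CC(C)C[CH2:6][CH2:5][O:3][CH:2]=[O:1]` already holds five links of that ring as drawn: H6 is bonded to C6, C6 to C5, C5 to O3, O3 to C2, and C2 to O1. The sixth link, H6-O1, is absent from the reactant and forms in this step. Outside the ring, C6 carries a methylene group that leads to a carbon with two methyl groups, and this chain stays as drawn. C2 carries one hydrogen, which stays on it. In the ester group of the reactant, C2 is doubly bonded to O1 and singly bonded to O3. On the right of the arrow these roles are swapped: C2 is doubly bonded to O3 and singly bonded to O1, and O1 carries the former H6. The right side holds two molecules, `[CH2:5]=[CH:6]CC(C)C` and `[O:3]=[CH:2][OH:1]`. Reading the two sides against each other, one bond forms, H6-O1, and two break, H6-C6 and C5-O3. C6-C5 rises to a double bond, O3-C2 rises to a double bond, and C2-O1 drops to a single bond.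

As drawn, from left to right, this step is an ester pyrolysis (syn elimination of an acid from a carboxylic or carbonic ester).

Energies and bond orders now enter the answer. Throughout, the level is B3LYP-D3(BJ)/def2-SVP in the gas phase and the energies are given in electronic energy, unless something else is named; a barrier is counted from the minimum at the reactant end of the path. The charges are IAO charges and the bond orders are of Wiberg's kind, in the IAO basis.

The bonds to look at along the path are H6-O1, H6-C6 and C5-O3. 2% into the stretch of the path in which the bonds change, the electronic energy at B3LYP-D3(BJ)/def2-SVP in the gas phase stands at 16.8 kcal/mol above the minimum at the reactant end of the path; H6-O1 is 1.86 Å long (bond order 0.04), H6-C6 is 1.09 Å long (0.89), C5-O3 is 1.59 Å long (0.85).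

The same three bonds, at H6 and at C5, come up again at the next point. 49% into that stretch the energy stands at 43.6 kcal/mol; H6-O1 is 1.52 Å long (bond order 0.16), H6-C6 is 1.14 Å long (0.68), C5-O3 is 1.96 Å long (0.56). At 49% of that stretch the path is not yet at its end: the energy there lies 33.7 kcal/mol above the minimum at the product end of the path. The step has a 9.9 kcal/mol reaction energy in electronic energy between the minima at the two ends of the path at B3LYP-D3(BJ)/def2-SVP in the gas phase.

Where does the transition state lie? The transition state comes at 60% of the stretch of the path in which the bonds change. How far have the bond changes come there? Judged by how far the bond changes have come at the transition state, 52% on average (under 40% early, over 60% late), the transition state is central; the per cent of the stretch says where it lies on the way, which is another measure. The path runs in one stage.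

How high is the barrier? The step faces a barrier of 46.9 kcal/mol in electronic energy above the minimum at the reactant end of the path at B3LYP-D3(BJ)/def2-SVP in the gas phase. Beside it stands a barrier of 50.9 kcal/mol in electronic energy above the minimum at the reactant end of the path at ωB97M-V/def2-TZVP//B3LYP-D3(BJ)/def2-SVP in the gas phase.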